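`CO[B:9](OC)[C@H:8]1[CH:5]=[CH:4][CH:6]=[C:1]1Cl`

A: In the reactant C8 is the saturated ring carbon: it carries the dimethoxyboryl group, through B9, and one hydrogen. Its ring neighbours are C5, which bears one hydrogen, and C1, which bears the chlorine. The reaction as drawn is `CO[B:9](OC)[C@H:8]1[CH:5]=[CH:4][CH:6]=[C:1]1Cl>>CO[B:9](OC)[C@@H:5]1[CH:8]=[C:1](Cl)[CH:6]=[CH:4]1`.

B: Which bonds change?

A: B9-C5 forms and B9-C8 breaks. In the drawing, the ring double bonds of the reactant are C5-C4 and C6-C1. C5-C4 drops to a single bond and C6-C1 drops to a single bond, while C8-C1 rises to a double bond and C4-C6 rises to a double bond. On the right C5 is the saturated ring carbon that carries boron, and the chlorine stays on C1. The step drawn here, read from left to right, is a [1,5]-sigmatropic shift of a boryl group around a cyclopentadiene ring.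

B: What would one expect from the structures alone?

A: The forecaster reasoned that the oxygen lone pairs would partly fill the empty p-orbital on boron. That should make bridging two carbons somewhat less favourable. The forecaster expected a moderate barrier, raised somewhat by the alkoxy groups. The forecaster judged that reactant and product would be nearly equal in energy. Boron should bridge C8 and C5 symmetrically, so the transition state should sit midway along the path. The forecaster concluded that the two bonds would change together in a single stage.

B: Then to the calculation. What is the setting?

A: The setting, unless another is named: electronic energy, B3LYP-D3(BJ)/def2-SVP, the gas phase, with a barrier measured from the minimum at the reactant end of the path. Also, the bond orders are of Wiberg's kind, in the IAO basis and the charges are IAO charges.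

B: Take B9 and its two ring carbons, C5 and C8. Where do they stand on the path?

A: At 3% of the stretch of the path in which the bonds change, the electronic energy at B3LYP-D3(BJ)/def2-SVP in the gas phase is 3.1 kcal/mol above the minimum at the reactant end of the path, with B9-C5 at 2.28 Å (bond order 0.10), B9-C8 at 1.62 Å (0.83).

B: Where does the transition state lie?

A: The transition state is reached at 43% of the stretch of the path in which the bonds change. The blind forecast that the transition state would be central holds: at the transition state the two forming and breaking bonds stand, on average, at 50% of their change in bond order; under 40% counts as early and over 60% as late, so it is central; the per cent of the stretch measures something else, the place on the way.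

B: How high is it?

A: The climb comes out as a 14.7 kcal/mol barrier at ωB97M-V/def2-TZVP//B3LYP-D3(BJ)/def2-SVP in the gas phase, in electronic energy, above the minimum at the reactant end of the path. The path's own figure is a 14.5 kcal/mol barrier at B3LYP-D3(BJ)/def2-SVP in the gas phase, in electronic energy, above the minimum at the reactant end of the path. The blind forecast of 20.0 kcal/mol for the barrier in electronic energy above the minimum at the reactant end of the path at B3LYP-D3(BJ)/def2-SVP in the gas phase turned out 5.5 kcal/mol too high.

B: Do B9-C5 and B9-C8 change together or one after the other?

A: B9-C5 is half changed at 41% of the stretch of the path in which the bonds change, and B9-C8 is half changed at 44% of that stretch. The blind forecast that the two bonds would change together along the path is left without a verdict here.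

B: And the shape of the path?

A: The forecast that the path would run in one stage holds: the path runs in one stage.

B: What do B9-C5 and B9-C8 show beyond the transition state?

A: At 51% of the stretch of the path in which the bonds change, the electronic energy at B3LYP-D3(BJ)/def2-SVP in the gas phase is 12.8 kcal/mol above the minimum at the reactant end of the path, with B9-C5 at 1.71 Å (bond order 0.66), B9-C8 at 1.92 Å (0.32). The path goes on beyond the point at 51% of that stretch: the energy there is still 11.8 kcal/mol above the minimum at the product end of the path. The calculation gives a 1.0 kcal/mol reaction energy at B3LYP-D3(BJ)/def2-SVP in the gas phase, in electronic energy, between the minima at the two ends of the path.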